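Which bonds have to be made and broken in `Cl[C:3]([CH:6]=[CH2:8])=[CH2:9].C1CC1[CH:4]=[O:2]>>Cl[C:3]1=[CH:6][CH2:8][O:2][C@H:4](C2CC2)[CH2:9]1`, and where does the barrier of this step stand among steps of its class in two kinds of calculation?

As drawn, from left to right, this step is a hetero-Diels-Alder reaction of a diene with a heterodienophile.

Two bonds have to be made, C9-C4 and C8-O2, and none has to be broken outright; four further bonds change their order. The diene is `[CH2:8]=[CH:6][C:3](=[CH2:9])Cl`, a chain of four carbons, C9, C3, C6 and C8, with double bonds C9-C3 and C6-C8 joined by the single bond C3-C6. Its two termini, C9 and C8, are methylene ends. Chlorine stands on the inner carbon C3, and the other inner carbon, C6, bears a hydrogen. The heterodienophile is `[O:2]=[CH:4]C1CC1`, cyclopropanecarbaldehyde: its carbonyl group is C4-O2, and C4 bears a hydrogen and the cyclopropyl group. The methylene end C9, attached to the chlorine-bearing carbon, bonds to the carbonyl carbon C4. The methylene end C8 bonds to the carbonyl oxygen O2. In the same step, C9-C3, C6-C8 and C4-O2 each drop to a single bond, and C3-C6 rises to a double bond. At the saddle point the reacting atoms form a ring of six atoms, and the shape is exo.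

The product, `Cl[C:3]1=[CH:6][CH2:8][O:2][C@H:4](C2CC2)[CH2:9]1`, holds a new six-membered ring of five carbons and one oxygen, closed by C9-C4 and C8-O2. Its ring double bond is C3-C6, with chlorine still on C3. C4 now bears O2, C9, a hydrogen and the cyclopropyl group, and is drawn with one configuration.

Geometries from B3LYP-D3(BJ)/def2-SVP; on them electronic energies in the gas phase, barriers from the separated molecules. +2.7 kcal/mol: by so much this step's barrier moves from B3LYP-D3(BJ)/def2-SVP, 24.1 kcal/mol, to B3LYP-D3(BJ)/def2-TZVP, 26.8 kcal/mol. Over 638 steps of the class, computed alike, that change has a median of +3.9 kcal/mol; its middle eight tenths run from +3.0 kcal/mol to +4.9 kcal/mol: this step lies under the lower end of that span. In eight of ten or more of these steps the class's median, added to the barrier at B3LYP-D3(BJ)/def2-SVP, gave the barrier at B3LYP-D3(BJ)/def2-TZVP to within 1.0 kcal/mol: on a next step of the class computed alike allow for that much. This step's own sum, 28.0 kcal/mol, misses its barrier at B3LYP-D3(BJ)/def2-TZVP by 1.2 kcal/mol: more than the allowance.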